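`N#Cc1cccc([C:9]2=[CH:1][CH2:6][CH2:5]2)c1>>N#Cc1cccc([C:9]([CH:1]=[CH2:6])=[CH2:5])c1`

`CCC[C:9]1=[CH:1][CH2:6][CH2:5]1>>CCC[C:9]([CH:1]=[CH2:6])=[CH2:5]`

As drawn, from left to right, either reaction is an electrocyclic ring opening of a cyclobutene.

The 3-cyanophenyl member and the propyl member share one core: a four-membered ring of C9, C1, C6 and C5, with a double bond between C9 and C1. C1 carries one hydrogen, C6 and C5 are methylene carbons, and C9 carries the substituent. The ring opens on the side opposite that double bond: C6-C5 breaks, and no bond forms between atoms that were apart. The remaining ring bonds are reorganised: C1-C9 drops to a single bond, while C6-C1 and C9-C5 each rise to a double bond.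

The one group that differs sits on C9. In the 3-cyanophenyl member it is a benzene ring with a cyano group meta to the point of attachment; in the propyl member it is a straight chain of three carbons. C9 keeps all of its neighbours, and one of them is C5, an end of the breaking bond. Each product is an open-chain diene: methylene end C5 double-bonded to C9, C9 single-bonded to C1, and C1 double-bonded to methylene end C6, with the group still on C9.

Two barriers that lie 1.0 kcal/mol or less apart count as too close to call; each structure is optimised at B3LYP-D3(BJ)/def2-SVP, and the harmonic frequencies are computed on it at the same level; the barriers are given at B3LYP-D3(BJ)/def2-SVP, in the gas phase, all of them; a barrier means, for both members, the height above the reactant at its lowest located minimum; 298.15 K and 1 atm, ideal gas, are the conditions of the free energies.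

For the 3-cyanophenyl member the barrier in electronic energy is 35.4 kcal/mol, for the propyl member it is 36.7 kcal/mol: the two lie 1.3 kcal/mol apart, and the 3-cyanophenyl member has the lower barrier.

In free energy the calculation gives 33.8 kcal/mol for the 3-cyanophenyl member and 34.2 kcal/mol for the propyl member, a gap of 0.4 kcal/mol: too close to call.

Going from electronic energy to free energy, the barrier of the 3-cyanophenyl member moves by -1.6 kcal/mol, that of the propyl member by -2.5 kcal/mol; the gap between the two, counted as the propyl member's barrier less the 3-cyanophenyl member's, changes from +1.3 kcal/mol to +0.4 kcal/mol, by 0.9 kcal/mol.

For the 177 pairs counted in this class, which 120 reactions make up, barriers move by 1.7 kcal/mol in the median, gaps by 0.4 kcal/mol, each taken without its sign; in eight of ten pairs the gap moves by 0.7 kcal/mol at most; among the 110 pairs with a called gap in electronic energy the order is the same in free energy for 100, the other way round for none and too close to call for 10; this pair is one of those counted.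

With a further pair of the class in view, the estimate of the gap in free energy is the gap in electronic energy, to within 0.7 kcal/mol in eight cases of ten; the barriers themselves move at least twice as far: 1.7 kcal/mol in the median against 0.4 kcal/mol; what is counted is what the change of the kind of energy does to a pair's gap, not the error of the harmonic treatment.

The gap of this pair moves by 0.9 kcal/mol, which lies beyond the 0.7 kcal/mol that covers eight cases of ten; the 3-cyanophenyl member has the lower barrier in electronic energy; in free energy the two are too close to call.

How often such an estimate holds was counted on some computed cases of the class; for further cases it may hold less often.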